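`C[C:7]#[N+:9][S-:6].C[C:5](C)=[CH:4]C=O>>C[C:7]1=[N:9][S:6][C@H:4](C=O)[C:5]1(C)C`

`C[C:7]#[N+:9][S-:6].C[C:5](C)=[CH:4]C1CC1>>C[C:7]1=[N:9][S:6][C@@H:4](C2CC2)[C:5]1(C)C`

As drawn, from left to right, either reaction is a 1,3-dipolar cycloaddition of a nitrile sulfide to an alkene.

The nitrile sulfide is the same in both reactions: a methyl group on C7, C7 triple-bonded to N9, and N9 bonded to S6, with the positive charge drawn on N9 and the negative charge on S6. The alkene end is the same as well: C5 carries two methyl groups and is double-bonded to C4, and C4 carries one hydrogen. In both the formyl member and the cyclopropyl member, C7-C5 forms and S6-C4 forms, C5-C4 drops to a single bond, and C7-N9, drawn triple in the nitrile sulfide, is drawn double in the product. No atom leaves either molecule. The one change is the remaining group on C4. The formyl member has a formyl group there, a carbon double-bonded to oxygen and carrying a hydrogen; the cyclopropyl member has a cyclopropyl ring, joined through one of its ring carbons. Either way the group stands directly on an atom that takes a new bond. Each product has a five-membered ring of three carbons, one nitrogen and one sulfur. Round the ring, C7 is bonded to N9, N9 to S6, S6 to C4, C4 to C5, and C5 back to C7. C7 keeps its methyl group, C5 its two methyl groups, and C4 its hydrogen and the formyl or cyclopropyl group.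

Both members' barriers are counted from the separated molecules; each structure is the one optimised at B3LYP-D3(BJ)/def2-SVP, whatever the level of its energy; no lower barrier is named where the two lie within 1.0 kcal/mol; the barriers are told in electronic energy, in the gas phase.

The formyl member's barrier stands at 5.8 kcal/mol and the cyclopropyl member's at 8.8 kcal/mol at B3LYP-D3(BJ)/def2-SVP, a gap of 3.0 kcal/mol with the formyl member as the lower.

At B3LYP-D3(BJ)/def2-TZVP the calculation gives 8.3 kcal/mol for the formyl member and 11.6 kcal/mol for the cyclopropyl member, a gap of 3.3 kcal/mol with the formyl member as the lower.

Between B3LYP-D3(BJ)/def2-SVP and B3LYP-D3(BJ)/def2-TZVP the two barriers move by +2.5 kcal/mol (the formyl member) and +2.8 kcal/mol (the cyclopropyl member); the gap between the two, counted as the cyclopropyl member's barrier less the formyl member's, changes from +3.0 kcal/mol to +3.3 kcal/mol, by 0.3 kcal/mol.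

Across 522 counted pairs of 364 reactions in this class, a single barrier moves by a median of 2.7 kcal/mol, the gap of a pair by a median of 0.4 kcal/mol, signs left aside; eight of ten gaps keep within 0.8 kcal/mol; of the 284 pairs whose gap is called at B3LYP-D3(BJ)/def2-SVP, the order is kept at B3LYP-D3(BJ)/def2-TZVP by 254, turned round by none and too close to call for 30; this pair is one of those counted.

If a further pair of this class is in question, carry the gap over from B3LYP-D3(BJ)/def2-SVP to B3LYP-D3(BJ)/def2-TZVP unchanged and allow 0.8 kcal/mol, which covers eight cases of ten; the barriers themselves move at least twice as far: 2.7 kcal/mol in the median against 0.4 kcal/mol; what is counted is how the change of level carries through a pair, not the error of either level.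

The gap of this pair moves by 0.3 kcal/mol, which lies within the 0.8 kcal/mol of eight in ten; the formyl member has the lower barrier at B3LYP-D3(BJ)/def2-SVP and at B3LYP-D3(BJ)/def2-TZVP alike: the order holds.

How often such an estimate holds was counted on some computed cases of the class; for further cases it may hold less often.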